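`CC[C:3]1=[CH:4][O:2][C:1]1(C)C>>CC[C:3]([CH:4]=[O:2])=[C:1](C)C`

`C[C:1]1(C)[O:2][CH:4]=[C:3]1F>>C[C:1](C)=[C:3](F)[CH:4]=[O:2]`

The pair shown is made of two reactions of a single class: each time, from left to right as drawn, a four-electron ring opening of a 2H-oxete.

Both the ethyl member and the fluoro member have the same frame on the left-hand side: a four-membered ring of C1, O2, C4 and C3, with two methyl groups on C1 and one hydrogen on C4. On the right-hand side of each there is no ring, just an open-chain aldehyde with C4 as the carbonyl carbon and O2 as its oxygen. The bond changes are the same for both members. O2-C1 breaks. O2-C4 rises to a double bond, and C3-C1 rises to a double bond. C4-C3 drops to a single bond. The one group that differs is on C3: an ethyl group in the ethyl member, a fluorine atom in the fluoro member. It stands on C3 on both sides, directly on an atom whose bonds change, and C3 is bonded to both C1 and C4 on both sides.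

Either member's reaction energy is a difference between the reactant and the product, each at its lowest located minimum: right-hand side less left-hand side; the four reaction energies are electronic energies, computed for the gas phase; structures are not part of the comparison: reactants and products are those optimised at B3LYP-D3(BJ)/def2-SVP for both levels; lower means more negative or less positive, and a lower member is named only where the two differ by more than 1.0 kcal/mol.

The ethyl member has a reaction energy of -22.1 kcal/mol at B3LYP/def2-SVP, the fluoro member one of -32.5 kcal/mol: a difference of 10.4 kcal/mol, and the fluoro member lies lower.

Taken at B3LYP-D3(BJ)/def2-SVP, the reaction energy is -23.0 kcal/mol in the ethyl member's case and -32.5 kcal/mol in the fluoro member's; the fluoro member's reaction energy is the lower of the two, by 9.5 kcal/mol.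

The fluoro member's reaction energy less the ethyl member's equals the energy of an exchange on paper, in which the fluoro member's reaction runs forwards and the ethyl member's backwards.

Between B3LYP/def2-SVP and B3LYP-D3(BJ)/def2-SVP the shifts in reaction energy are -0.9 kcal/mol for the ethyl member, 0.0 kcal/mol for the fluoro member; the difference reads -10.4 kcal/mol at B3LYP/def2-SVP and -9.5 kcal/mol at B3LYP-D3(BJ)/def2-SVP and so changes by 0.9 kcal/mol.

The count for this class covers 367 pairs built from 263 reactions: 0.3 kcal/mol is the median size of a difference's change, 0.6 kcal/mol that of a reaction energy's shift; in eight pairs out of ten the change is 0.6 kcal/mol or less; a lower member is named at B3LYP/def2-SVP in 309 pairs; at B3LYP-D3(BJ)/def2-SVP that member stays lower in 296, gives way in none, and the call is too close in 13; the pairs counted for the class include this pair.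

In the case of one more pair from this class, no correction is applied: the difference at B3LYP/def2-SVP is taken over at B3LYP-D3(BJ)/def2-SVP, and eight times out of ten that misses by 0.6 kcal/mol or less; the ranking is kept in 296 of 309 ranked pairs; one reaction energy alone shifts by 0.6 kcal/mol in the median, at least double the 0.3 kcal/mol of a difference; whether either level is right in itself, these counts do not say.

For this pair the rule is off by 0.9 kcal/mol, a miss outside the 0.6 kcal/mol that covers eight pairs in ten; the ranking is the same both times: the fluoro member lies lower at B3LYP/def2-SVP and at B3LYP-D3(BJ)/def2-SVP.

How often such an estimate holds was counted on some computed cases of the class; for further cases it may hold less often.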